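What a forecaster could see here was the drawn reaction and the bonds that change, along with the level and the medium; what it could not see was any number of the calculation. The reaction as drawn is `CO/[CH:9]=[CH:6]/[CH:5]=[O:1].C[C:3](C)=[CH2:7]>>CO[C@@H:9]1[CH:6]=[CH:5][O:1][C:3](C)(C)[CH2:7]1`. The step drawn here, read from left to right, is a hetero-Diels-Alder reaction of a heterodiene with an alkene. Partner A is `CO/[CH:9]=[CH:6]/[CH:5]=[O:1]`, which bears O1, C5, C6 and C9, and partner B is `[CH2:7]=[C:3](C)C`, which bears C3 and C7. Two bonds form, C9-C7 and O1-C3. The product holds a six-membered ring. C9 carries the methoxy group, C3 carries the two methyl groups, and C7 is a methylene end. In the product C6-C5 is drawn as a double bond, while C5-O1, C9-C6 and C7-C3 are each drawn as single bonds.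

The forecaster reasoned that the carbonyl group would make the four-atom chain of partner A electron-poor and that the two methyl groups would make partner B electron-rich, with electron density flowing from partner B into partner A. It reasoned that bonding at C7 would leave positive character on C3, where the two methyl groups could stabilise it. It argued that C9 should carry the largest coefficient of the accepting orbital, even with the methoxy group donating some density back. The forecaster pictured a concerted path with C9-C7 well advanced and O1-C3 still long at the transition state. The forecaster judged that O1-C3 should be long because C3 would be turning into a quaternary carbon. The forecaster argued that the methyl groups would lower the barrier by stabilising the developing cation and that the methoxy group on C9 would raise it slightly. It expected dispersion between the two partners and the small basis to pull the number down a little. The forecaster concluded that the transition state would lie early on the path, with one bond long and the other only partly formed.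

At the saddle point the calculation finds a single imaginary frequency of 559i cm-1. Along the path the bonds change in one stage. For the carbon-carbon contact the optimised structures have C9-C7 measuring 1.54 Å at the product end of the path and C9-C7 measuring 1.99 Å at the transition state. The forecast of 2.15 Å for C9-C7 is 0.16 Å longer than the calculated value. The carbon-oxygen contact shows O1-C3 measuring 1.45 Å at the product end of the path and O1-C3 measuring 2.13 Å at the transition state. For the oxygen side, the forecast of 2.55 Å for O1-C3 is 0.42 Å longer than the calculated value.

For the bonding itself, the charges are IAO charges and the bond orders are of Wiberg's kind, in the IAO basis, at B3LYP-D3(BJ)/def2-SVP. The two forming bonds stand at a bond order of 0.50 for C9-C7 at the transition state and a bond order of 0.28 for O1-C3. Along the four-atom chain of partner A the calculation has a bond order of 1.44 for C6-C5, a bond order of 1.26 for C9-C6 and a bond order of 1.46 for C5-O1. Partner B shows a bond order of 1.39 for C7-C3. C9-C7 has made 51% of its change in bond order, and O1-C3 has made 32% of its change in bond order. At the transition state, C9-C7 is further along than O1-C3. The motion across the saddle point tells a matching part of the story in its own terms: C9-C7 makes up 75% of the stretching of the two forming bonds in the imaginary mode, and O1-C3 makes up 25% of the stretching of the two forming bonds in the imaginary mode. On average the two forming bonds stand at 41% of their change in bond order at the transition state. As to the position of the saddle point on the path, the blind forecast that the transition state would be early does not hold: this is a central transition state.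

The remaining question is how high that saddle point lies, and here the setting, unless another is named: electronic energy, PBE0-D3(BJ)/def2-SVP//B3LYP-D3(BJ)/def2-SVP, the gas phase, with a barrier measured from the separated molecules. The whole step carries a -32.5 kcal/mol reaction energy in electronic energy between the separate, relaxed molecules of the two sides at PBE0-D3(BJ)/def2-SVP//B3LYP-D3(BJ)/def2-SVP in the gas phase. Reaching the saddle point asks 20.2 kcal/mol of electronic energy to distort partner A into its transition-state shape at B3LYP-D3(BJ)/def2-SVP in the gas phase. Partner B needs 13.7 kcal/mol of electronic energy to distort partner B into its transition-state shape at B3LYP-D3(BJ)/def2-SVP in the gas phase. Against these stands an electronic interaction energy of -14.6 kcal/mol between the two distorted partners at the transition state at B3LYP-D3(BJ)/def2-SVP in the gas phase. The 20.2 kcal/mol of electronic energy to distort partner A, the 13.7 kcal/mol of electronic energy to distort partner B and the electronic interaction energy of -14.6 kcal/mol between them add up to the barrier of 19.3 kcal/mol in electronic energy above the separated molecules at B3LYP-D3(BJ)/def2-SVP in the gas phase. Continuum models of two solvents enter next. Going from the gas phase to the SMD (solvation model based on density) continuum model of toluene at B3LYP-D3(BJ)/def2-SVP, in electronic energy, raises the barrier, counted from the separated molecules, by 1.6 kcal/mol. Going from the gas phase to the SMD (solvation model based on density) continuum model of acetonitrile at B3LYP-D3(BJ)/def2-SVP, in electronic energy, raises the barrier, counted from the separated molecules, by 2.3 kcal/mol. Across functionals and basis sets, the barrier in electronic energy above the separated molecules in the gas phase, always with the saddle point and the minima on both sides as optimised at B3LYP-D3(BJ)/def2-SVP, comes to 19.3 kcal/mol at B3LYP-D3(BJ)/def2-SVP, 24.3 kcal/mol at B3LYP-D3(BJ)/def2-TZVP, 20.9 kcal/mol at M06-2X/6-31G(d), 21.3 kcal/mol at PBE0-D3(BJ)/def2-TZVP and 17.2 kcal/mol at PBE0-D3(BJ)/def2-SVP. The blind forecast of 19.5 kcal/mol for the barrier in electronic energy above the separated molecules at PBE0-D3(BJ)/def2-SVP//B3LYP-D3(BJ)/def2-SVP in the gas phase lies 2.3 kcal/mol over the calculated value. With the geometries unchanged, a better level, ωB97M-V/def2-TZVP, gives this step a barrier of 24.9 kcal/mol and a reaction energy of -25.7 kcal/mol.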